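The left side of `FC(F)C[C@:4]1([Cl:5])[N:8]=[N:7]1>>FC(F)C[C:4][Cl:5].[N:8]#[N:7]` shows what sits at the reacting carbon: C4 bears the chlorine atom Cl5 and a methylene group, and that methylene carbon is joined in turn to a carbon with two fluorine atoms and one hydrogen atom. The step drawn here, read from left to right, is a loss of dinitrogen from a diazirine to a carbene.

The reactant `FC(F)C[C@:4]1([Cl:5])[N:8]=[N:7]1` contains a three-membered ring made of C4, N7 and N8. As drawn, C4 has four single bonds: one to Cl5, one to the methylene carbon, one to N7 and one to N8. It carries no hydrogen atom. N7 and N8 are joined to each other by a double bond, and neither nitrogen bears any substituent. No atom in the drawing has a formal charge, and the reactant is a single neutral molecule. The difluoromethyl end of the chain has no bond to either nitrogen, and none of its bonds appears among those that change.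

Two bonds break in this step: C4-N8 and C4-N7. Both are bonds of the ring, and with their loss the ring is gone. N8-N7 rises to a triple bond. No bond forms between atoms that were unconnected in the reactant. C4-Cl5 is drawn as a single bond on both sides of the arrow, and the chain stays attached to C4 through the methylene carbon. One molecule thus gives two. In `FC(F)C[C:4][Cl:5]`, C4 is new in having just two bonds, one to Cl5 and one to the methylene carbon, and no ring remains. In `[N:8]#[N:7]`, N8 and N7 stand alone, and each bears nothing beyond the triple bond between them.

Both barriers count from the reactant at its lowest located minimum, at B3LYP-D3(BJ)/def2-SVP, with geometries and harmonic frequencies of that level, as an ideal gas at 298.15 K and 1 atm; in this class one molecule passes through the saddle point. Added here are the changes in zero-point energy and thermal enthalpy and the entropy term, which is minus the temperature times the change in entropy. 34.7 kcal/mol in electronic energy, 32.3 kcal/mol in free energy: a correction of -2.4 kcal/mol. One molecule keeps its translation and nearly all its rotation: the entropy term alone comes to -0.3 kcal/mol. 53 reactions of the class are counted: their median correction is -2.1 kcal/mol, and four of five run from -2.8 kcal/mol to -1.3 kcal/mol; here it lies inside that range. A margin of 0.8 kcal/mol around the electronic barrier less 2.1 kcal/mol took in at least four in five of these reactions: keep it for a further reaction. Here: 34.7 kcal/mol less 2.1 kcal/mol leaves 32.6 kcal/mol, against 32.3 kcal/mol computed: 0.3 kcal/mol apart, inside the margin.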